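Two new bonds have to be made when `C[CH:6]=[N+:9]=[N-:8]` meets `C[C:3]#[C:1]c1ccccn1`: C6 has to bond to one carbon of the alkyne and N8 to the other. Which carbon goes with which atom? The structures leave this open. C1 carries the pyridine ring and C3 a methyl group, and two pairings are possible.

Path 1 joins C6 to C3 and N8 to C1: `C[CH:6]=[N+:9]=[N-:8].C[C:3]#[C:1]c1ccccn1>>C[C@@H:6]1[N:9]=[N:8][C:1](c2ccccn2)=[C:3]1C`. Path 2 swaps the pairing, joining C6 to C1 and N8 to C3: `C[CH:6]=[N+:9]=[N-:8].C[C:3]#[C:1]c1ccccn1>>C[C@@H:6]1[N:9]=[N:8][C:3](C)=[C:1]1c1ccccn1`. Each product is a five-membered ring holding C6, N9, N8, C1 and C3. The drawn structures break no bond outright. C6-N9 drops to a single bond on both paths, and C3-C1 is drawn as a triple bond at the start and a double bond at the end.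

The drawings stop there, and a sceptic has three things left to ask. How long are the forming bonds at each transition state? How high is each barrier? And in what do the two transition states differ?

Geometry comes first, and path 1 is taken up here. The optimised structure shows C6-C3 at 2.20 Å and N8-C1 at 2.45 Å at the transition state of path 1. Its rival shows C6-C1 at 2.27 Å and N8-C3 at 2.37 Å at the transition state of path 2. Lengths alone leave a reader asking what they amount to, and a convention has to be stated before the reading goes on. For what comes below, the charges are IAO charges and the bond orders are of Wiberg's kind, in the IAO basis, at B3LYP-D3(BJ)/def2-SVP. How far along is each path at its saddle point? The transition state is early in both paths.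

Now the heights. A height needs a stated reference: energies are given in electronic energy at ωB97M-V/def2-TZVP//B3LYP-D3(BJ)/def2-SVP in the gas phase and a barrier is counted from the separated molecules, unless something else is named. Both paths start from the same two molecules, and the gap between the barriers is what has to be known. From path 1 to path 2 the barrier in electronic energy above the separated molecules at ωB97M-V/def2-TZVP//B3LYP-D3(BJ)/def2-SVP in the gas phase goes down by 3.2 kcal/mol, from 15.5 kcal/mol to 12.3 kcal/mol. At the fork, path 2 is favoured over path 1, of the paths computed. Does the order stay the same at the level of the geometries? There, the barrier in electronic energy above the separated molecules at B3LYP-D3(BJ)/def2-SVP in the gas phase on path 2, 8.5 kcal/mol, is lower than that on path 1, 12.3 kcal/mol.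

What separates the two products in energy? In the calculation, the reaction energy in electronic energy between the separate, relaxed molecules of the two sides at ωB97M-V/def2-TZVP//B3LYP-D3(BJ)/def2-SVP in the gas phase on path 1, -61.4 kcal/mol, and that on path 2, -61.3 kcal/mol, are about the same.

That leaves the transition states themselves. Which atoms carry a difference in charge? Start at the carbon end of the diazo unit: the charge on C6 at the transition state of path 1, -0.12 e, and that at the transition state of path 2, -0.11 e, are about the same. The alkyne carbons come next, and they carry a charge of -0.05 e on C3 at the transition state of path 1 and a charge of -0.09 e on C1. In the rival structure they carry a charge of -0.12 e on C1 at the transition state of path 2 and a charge of -0.04 e on C3. The nitrogen end of the diazo unit remains to be checked: the charge on N8 at the transition state of path 2, -0.13 e, is more negative than that at the transition state of path 1, -0.08 e.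

Does the charge on N8 go along with the barrier in this pair?

In this pair the lower barrier in electronic energy above the separated molecules at ωB97M-V/def2-TZVP//B3LYP-D3(BJ)/def2-SVP in the gas phase goes with the more negative charge on N8 at the transition state.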